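`C[C@H:6]1C[O:8][CH2:7][O:2]1`

The ring of atoms in which the bonds change has four members at the saddle point, C6, O8, C7 and O2, in the reaction `C[C@H:6]1C[O:8][CH2:7][O:2]1>>C[C@H:6]1C[O:8]1.[O:2]=[CH2:7]`. The bonds that change in this step: a carbon-oxygen bond forms, two carbon-oxygen bonds break and a carbon-oxygen single bond becomes a double bond; the members of its class, steps that start from one molecule, drawn from two public data sets and recomputed here, share this pattern. The class takes in which changing bonds share an atom and leaves out all else in a structure; in size the members go up to 10 non-hydrogen atoms. The reactant `C[C@H:6]1C[O:8][CH2:7][O:2]1` is a dioxolane: a saturated five-membered ring of three carbons and two oxygens, with a methyl substituent and no formal charge on any atom. C7 is the acetal carbon, bonded to both oxygens and bearing two hydrogens. C6 is a stereocentre: it bears the methyl group and one hydrogen, and it is bonded to O2 and to the unlabelled methylene carbon of the ring. That methylene carbon is also bonded to O8, which makes C6 and O8 neighbours of one and the same carbon. Each oxygen bears two single bonds to carbon. C6-O8 forms. C6-O2 breaks, O8-C7 breaks, and C7-O2 rises to a double bond. One molecule gives two. New in the epoxide `C[C@H:6]1C[O:8]1` is the three-membered ring of C6, the methylene carbon and O8, with the methyl group on C6. New in formaldehyde `[CH2:7]=[O:2]` is the carbonyl group, where C7 bears its two hydrogens and a double bond to O2. One level throughout, B3LYP-D3(BJ)/def2-SVP, geometries and harmonic frequencies included; 298.15 K, an ideal gas at 1 atm; in this class one molecule passes through the saddle point; each barrier is taken from the minimum at the reactant end of the path. A Gibbs free energy of activation adds to the electronic barrier the changes in zero-point energy, thermal enthalpy and, times minus the temperature, entropy. -4.2 kcal/mol: that is the correction of this step, whose barrier is 79.8 kcal/mol in electronic energy and 75.6 kcal/mol in free energy. The entropy term alone comes to -0.4 kcal/mol: a single molecule keeps its translation and nearly all its rotation on the way to the saddle point. -2.1 kcal/mol is the median correction over 110 of the class's steps, and -3.4 kcal/mol to -0.9 kcal/mol holds four in five of them; the step told here lies under that range. To estimate a further step of this class, take 2.1 kcal/mol off its electronic barrier and expect to be within 1.3 kcal/mol, as for at least four in five counted steps. 79.8 kcal/mol less 2.1 kcal/mol leaves 77.7 kcal/mol; computed: 75.6 kcal/mol; the gap, 2.1 kcal/mol, lies outside the margin.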